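By what path does the step `C#[C:5][C@H:1](O)[CH2:3][C:2](C)=O>>O[CH:1]=[CH2:3].C#[C:5][C:2](C)=O` run, how high is its barrier, and in what sequence do its bonds change?

The answer starts from the structures. C1 carries a hydroxyl group and one hydrogen, and it bears the ethynyl group through C5. Its other neighbour is C3, a methylene carbon. C3 is joined to C2, the carbonyl carbon of a ketone, and C2 also carries a methyl group. The hydroxyl group and the carbonyl group thus stand at the two ends of the chain C1, C3, C2. On the right of the arrow the chain has split into two molecules: `[CH2:3]=[CH:1]O` holds C1 and C3, with the hydroxyl group still on C1, and `C#[C:5][C:2](C)=O` holds C2 with its methyl group, its carbonyl group and now the ethynyl group.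

Four changes can be read off. C2-C5 forms, C1-C5 breaks and C3-C2 breaks, while C1-C3 rises to a double bond. So the ethynyl group moves from C1 to C2 in the same step in which the chain is cut. The reacting atoms C1, C3, C2 and C5 form a ring of four atoms at the transition state.

From the structures one would expect the groups on C1 and C2 to decide the sequence. The forecaster reasoned that the lone pair of the hydroxyl group could donate into C1 as C5 departs. It concluded that C1-C5 should stretch first. The carbonyl oxygen should make C2 an acceptor for the incoming C5. C2-C5 was thought to form somewhat later. The push from the carbonyl oxygen would then expel C3, and the cleavage of C3-C2 was expected to trail behind. The electrons of that bond should fold into the new C1-C3 double bond. The forecaster reasoned that donor and acceptor would act at different ends of the chain, and it concluded that one transition state would divide the path into two stages, an alkynyl transfer and then a fragmentation. That transition state should lie roughly midway between reactant and products. The forecaster argued that the bridging geometry at C5 would drive the barrier up, and it expected the hydroxyl group and the carbonyl group to soften it somewhat. The forecaster guessed a figure for that barrier.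

Now the path, from the reactant end onward. Unless something else is named, an energy here is an electronic energy at B3LYP-D3(BJ)/def2-SVP in the gas phase, and a barrier is counted from the minimum at the reactant end of the path. Bond orders are Wiberg bond orders in the IAO basis. The thing to look at is where C5 stands between C1 and C2, and where C2 stands to C3. 2% into the stretch of the path in which the bonds change, the electronic energy at B3LYP-D3(BJ)/def2-SVP in the gas phase stands at 23.7 kcal/mol above the minimum at the reactant end of the path; C2-C5 is 2.23 Å long (bond order 0.08), C1-C5 is 1.58 Å long (0.95), C3-C2 is 1.53 Å long (0.94).

Where on the path does the transition state lie? The transition state lies at 50% of the stretch of the path in which the bonds change. The height of that saddle point comes out as a 75.0 kcal/mol barrier in electronic energy above the minimum at the reactant end of the path at B3LYP-D3(BJ)/def2-SVP in the gas phase. Beside it stands a 78.9 kcal/mol barrier in electronic energy above the minimum at the reactant end of the path at ωB97M-V/def2-TZVP//B3LYP-D3(BJ)/def2-SVP in the gas phase. As for the climb, the blind forecast of 48.0 kcal/mol for the barrier in electronic energy above the minimum at the reactant end of the path at B3LYP-D3(BJ)/def2-SVP in the gas phase lies 27.0 kcal/mol under the calculated value. The blind forecast that the transition state would be central holds: judged by how far the bond changes have come, the transition state is central.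

Do the bonds change together or one after the other? Take the bond cut at C2 against each of the two bonds at C5. Along the path C3-C2 lags behind C2-C5. Along the path C1-C5 changes before C3-C2. Now the pair of bonds at C5. The blind forecast that C1-C5 would change before C2-C5 along the path stays open: the calculation does not settle it. The forecast that the path would run in two stages does not hold: along the path the bonds change in one stage.

The same three bonds are worth one more look near the close of the stretch. 97% into the stretch of the path in which the bonds change, the electronic energy at B3LYP-D3(BJ)/def2-SVP in the gas phase stands at 38.8 kcal/mol above the minimum at the reactant end of the path; C2-C5 is 1.47 Å long (bond order 1.00), C1-C5 is 2.56 Å long (0.02), C3-C2 is 2.27 Å long (0.12). The point at 97% of that stretch is not the path's end: its energy stands 20.0 kcal/mol above the minimum at the product end of the path. The calculation gives an 18.8 kcal/mol reaction energy in electronic energy between the minima at the two ends of the path at B3LYP-D3(BJ)/def2-SVP in the gas phase.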